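On seeing the two structures, the forecaster thought of a soft reactant with high-lying orbitals. The step as drawn is `Clc1ccc([C:7]#[N+:1][S-:3])cc1.C[C:4]#[C:2]Br>>C[c:4]1[s:3][n:1][c:7](-c2ccc(Cl)cc2)[c:2]1Br`. As drawn, from left to right, this step is a 1,3-dipolar cycloaddition of a nitrile sulfide to an alkyne. Partner A is `[S-:3][N+:1]#[C:7]c1ccc(Cl)cc1`, which bears N1, S3 and C7, and partner B is `C[C:4]#[C:2]Br`, which bears C2 and C4.

Before any energy, it pays to read the drawing as a bench chemist would. In partner A a chain runs from C7 through N1 to S3. The sulfur at its end carries the formal negative charge and N1 the formal positive one. C7 bears a benzene ring, with a chlorine opposite the point of attachment. In partner B the triple bond joins C2 and C4; C2 bears the bromine and C4 the methyl group. Two bonds form, C7-C2 and S3-C4. The drawn product holds a five-membered ring with sulfur and nitrogen next to each other. The chlorophenyl group, the bromine and the methyl group all stay on its carbons.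

The forecaster reasoned that the frontier orbitals of partner A would lie close to those of partner B. A small orbital gap should ease the climb to the transition state. The forecaster thought the chlorophenyl group should withdraw some electron density and keep the dipole stabilised. It reasoned that the bromine and the methyl group on partner B would push the barrier up somewhat. Those two pulls would have to be weighed against each other to arrive at a figure for the barrier.

The geometry came next. The forecaster pictured two unequal new bonds at the transition state. It reasoned that large, polarizable sulfur would have a long bond to C4. It expected C7-C2 to be the shorter contact and to develop further. The forecaster thought the bromine-bearing C2 should be the electrophilic alkyne end, and it reasoned that C7 would pair with it, mistaking C7 for the dipole's nucleophilic end, which in a nitrile sulfide is the sulfur. On that mistaken premise, the pairing should also favour the carbon-carbon bond. The forecaster expected a strong release of energy on forming the ring, and it concluded that the transition state should lie early. Both new bonds should still be long at that point.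

Now to the calculation, one item at a time. Barriers are counted from the separated molecules; unless something else is named they are given in electronic energy, in the gas phase, at ωB97M-V/def2-TZVP//B3LYP-D3(BJ)/def2-SVP.

How high is the climb? On the geometries optimised at B3LYP-D3(BJ)/def2-SVP, the saddle point's and those of the minima on both sides, the barrier in electronic energy above the separated molecules in the gas phase comes to 9.0 kcal/mol at B3LYP-D3(BJ)/def2-SVP, 10.9 kcal/mol at B3LYP-D3(BJ)/def2-TZVP, 13.7 kcal/mol at M06-2X/6-31G(d), 13.2 kcal/mol at ωB97X-D/def2-SVP and 12.5 kcal/mol at ωB97M-V/def2-TZVP. The blind forecast of 11.0 kcal/mol for the barrier in electronic energy above the separated molecules at ωB97M-V/def2-TZVP//B3LYP-D3(BJ)/def2-SVP in the gas phase was 1.5 kcal/mol too low, which counts as a hit.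

Going from the gas phase to the SMD (solvation model based on density) continuum model of toluene at B3LYP-D3(BJ)/def2-SVP, in electronic energy, raises the barrier, counted from the separated molecules, by 2.4 kcal/mol. Going from the gas phase to the SMD (solvation model based on density) continuum model of acetonitrile at B3LYP-D3(BJ)/def2-SVP, in electronic energy, raises the barrier, counted from the separated molecules, by 3.0 kcal/mol.

What does the climb consist of? It can be split into what each partner pays to change shape and what the two get back from each other. The 12.0 kcal/mol of electronic energy to distort partner A, the 13.0 kcal/mol of electronic energy to distort partner B and the electronic interaction energy of -16.0 kcal/mol between them add up to the barrier of 9.0 kcal/mol in electronic energy above the separated molecules at B3LYP-D3(BJ)/def2-SVP in the gas phase. The electronic distortion energy of partner A at B3LYP-D3(BJ)/def2-SVP in the gas phase, 12.0 kcal/mol, and that of partner B, 13.0 kcal/mol, are about the same. On the frontier orbitals, the gap from the HOMO of partner B to the LUMO of partner A at B3LYP-D3(BJ)/def2-SVP, 4.8 eV, is smaller than the gap from the HOMO of partner A to the LUMO of partner B at B3LYP-D3(BJ)/def2-SVP, 6.1 eV. The whole step shows a reaction energy in electronic energy between the separate, relaxed molecules of the two sides at ωB97M-V/def2-TZVP//B3LYP-D3(BJ)/def2-SVP in the gas phase that comes to -89.6 kcal/mol.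

Then the geometry of the saddle point itself. The optimised structure has C7-C2 at 2.38 Å at the transition state. The forecast of 2.25 Å for C7-C2 was 0.13 Å too short, which counts as a hit. The other new bond appears in the same structure as S3-C4 at 2.72 Å. The forecast of 2.55 Å for S3-C4 was 0.17 Å too short. For comparison, the ring carries C7-C2 at 1.44 Å at the product end of the path and S3-C4 at 1.73 Å.

How far have the bonds come? For this question, charges are IAO charges and bond orders are Wiberg bond orders in the IAO basis, at B3LYP-D3(BJ)/def2-SVP. The new bonds show a bond order of 0.20 for C7-C2 at the transition state and a bond order of 0.22 for S3-C4. The two drawn triple bonds stand at a bond order of 2.19 for C7-N1 and a bond order of 2.53 for C2-C4. As for charge between the molecules, partner A has given up 0.08 e of charge at the transition state, and partner B has taken up 0.08 e of charge at the transition state. On the sulfur, the calculation has a charge of -0.10 e on S3 at the reactant end of the path and a charge of 0.03 e on S3 at the transition state. C7-C2 has covered 17% of the way to its product bond order, and S3-C4 has covered 19% of the way to its product bond order. On average the two forming bonds stand at 18% of their change in bond order. The blind forecast that the transition state would be early holds: this is an early transition state.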